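Let us start at the reactant end of the path, with both partners still intact as drawn. On the left of the board we have `N[CH:7]=[CH2:3]`, an alkene whose C7 bears an amino group and whose C3 is a plain methylene end. On the right we have `[NH2+]=[C-:4][N:8]=[C:6]=O`, a chain in which C4 carries a formal negative charge next to a positively charged nitrogen, N8 sits in the middle, and C6 is doubly bonded both to N8 and to oxygen. The product is `N[C:4]1=[N:8][C:6](=O)[CH2:3][CH:7]1N`, a ring of five atoms as drawn.

We read the changes off the drawings. C7-C4 forms and C3-C6 forms, and these two new bonds close the ring. C7-C3 drops to a single bond. C6-N8 drops to a single bond, as does the bond from C4 to the nitrogen that starts out positively charged, and C4-N8 rises to a double bond. The oxygen on C6 stays a carbonyl oxygen, and both amino groups stay where they are. At the transition state the reacting atoms form a ring of five atoms.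

What is open? Where on the path does the transition state lie? How high is it? And do the two new carbon-carbon bonds change together, or one after the other?

We need conventions for what comes next, so let us write them in the corner of the board: bond orders are Wiberg bond orders in the IAO basis and charges are IAO charges. For the energies, barriers are counted from the complex of the two partners; unless something else is named they are given in electronic energy, in the gas phase, at B3LYP-D3(BJ)/def2-SVP.

Now we walk. At the reactant end the things to look at are the two gaps between the partners, the one from C7 to C4 and the one from C3 to C6: at 1% of the stretch of the path in which the bonds change the electronic energy at B3LYP-D3(BJ)/def2-SVP in the gas phase is 6.7 kcal/mol above the complex of the two partners, with C7-C4 at 2.87 Å (bond order 0.03), C3-C6 at 2.62 Å (0.07).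

Next we look for the top of the climb. In the calculation, the transition state lies at 22% of the stretch of the path in which the bonds change. The two gaps are again what we watch there: at 22% of the stretch of the path in which the bonds change the electronic energy at B3LYP-D3(BJ)/def2-SVP in the gas phase is 9.3 kcal/mol above the complex of the two partners, with C7-C4 at 2.71 Å (bond order 0.11), C3-C6 at 2.23 Å (0.26). On the character of this saddle point, judged by how far the bond changes have come, the transition state is early.

How high is it, then? The optimised structures yield a barrier in electronic energy above the complex of the two partners at B3LYP-D3(BJ)/def2-SVP in the gas phase that comes to 9.3 kcal/mol. Single points on the same geometries yield a barrier in electronic energy above the complex of the two partners at ωB97M-V/def2-TZVP//B3LYP-D3(BJ)/def2-SVP in the gas phase that comes to 12.2 kcal/mol.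

Now the question of sequence. Each of the two new bonds has a midpoint of its own change, and we can ask where on the path it lies. For the bond at the methylene end, C3-C6 reaches half of its change at 34% of the stretch of the path in which the bonds change. For the bond at the carbon that bears the amino group, C7-C4 reaches half of its change at 56% of that stretch. As for the sequence as a whole, along the path C7-C4 lags behind C3-C6. Does that mean a pause somewhere on the way? The computed profile says that along the path the bonds change in one stage.

What remains is the product end, where we look at the same two contacts, now drawn as ring bonds: at 100% of the stretch of the path in which the bonds change the electronic energy at B3LYP-D3(BJ)/def2-SVP in the gas phase is 37.1 kcal/mol below the complex of the two partners, with C7-C4 at 1.75 Å (bond order 0.84), C3-C6 at 1.53 Å (0.94).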